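Exam question: what does "the barrier" of the step below mean, given that one saddle point can be quoted as several numbers?

In the reaction `CC(C)[C:8]1=[CH:4][CH2:3][CH2:13][CH:2]=[C:12]1C.[CH:7]#[CH:6]>>CC(C)[c:8]1[c:12](C)[cH:2][cH:13][cH:3][cH:4]1.[CH2:7]=[CH2:6]`, the ring carries an isopropyl group on C8 and a methyl group on C12. Neither group stands on the carbons that give up hydrogen: H13 sits on C13 and H3 on C3, two bonded ring carbons, with C13 next to C2 and C3 next to C4. The partner carries nothing but hydrogen on C6 and C7. As drawn, H13-C13 and C3-H3 break, while H13-C7 and H3-C6 form. As drawn, from left to right, this step is a transfer of two hydrogens from a cyclohexadiene to an alkyne, drawn as one step.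

How high is the saddle point of this step? From which starting point is that height counted, and how does it respond to the choice of level?

For the energies that come now, unless the sentence names something else, read every energy as electronic energy at ωB97M-V/def2-TZVP on geometries from B3LYP-D3(BJ)/def2-SVP in the gas phase and every barrier as measured from the separated molecules. On this convention the calculation finds a barrier of 34.9 kcal/mol above the separated molecules, in electronic energy at ωB97M-V/def2-TZVP//B3LYP-D3(BJ)/def2-SVP in the gas phase.

The two partners also form a complex, and this minimum at the reactant end of the path is a second starting point. From it the same saddle point carries a barrier of 38.5 kcal/mol above the complex of the two partners, in electronic energy at ωB97M-V/def2-TZVP//B3LYP-D3(BJ)/def2-SVP in the gas phase. How far apart do the two zeros lie at the level that produced the geometries? Counted from the complex of the two partners the barrier in electronic energy at B3LYP-D3(BJ)/def2-SVP in the gas phase is 4.5 kcal/mol higher than counted from the separated molecules. The depth of the complex is no sharp number here: in a double-zeta basis close partners borrow each other's basis functions, and that lowers both the complex and the transition state by a few kcal/mol against the separated molecules.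

What happens when the geometries stay as they are and only the method of the energy changes? Five levels can be set side by side for this one saddle point. The barrier in electronic energy above the separated molecules in the gas phase, always with the saddle point and the minima on both sides as optimised at B3LYP-D3(BJ)/def2-SVP, comes to 23.8 kcal/mol at B3LYP-D3(BJ)/def2-SVP, 32.6 kcal/mol at M06-2X/6-31G(d), 32.4 kcal/mol at ωB97X-D/6-311+G(d,p), 28.9 kcal/mol at ωB97X-D/def2-SVP and 34.9 kcal/mol at ωB97M-V/def2-TZVP.

Each shift can then be read against the level of the geometries. For the first method, going from B3LYP-D3(BJ)/def2-SVP to M06-2X/6-31G(d)//B3LYP-D3(BJ)/def2-SVP, in electronic energy in the gas phase, raises the barrier, counted from the separated molecules, by 8.8 kcal/mol. With the same reference, going from B3LYP-D3(BJ)/def2-SVP to ωB97X-D/6-311+G(d,p)//B3LYP-D3(BJ)/def2-SVP, in electronic energy in the gas phase, raises the barrier, counted from the separated molecules, by 8.6 kcal/mol. A third comparison remains: going from B3LYP-D3(BJ)/def2-SVP to ωB97X-D/def2-SVP//B3LYP-D3(BJ)/def2-SVP, in electronic energy in the gas phase, raises the barrier, counted from the separated molecules, by 5.1 kcal/mol.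

Where does the step lead? The path has a -49.4 kcal/mol reaction energy between the minima at the two ends of the path, in electronic energy at ωB97M-V/def2-TZVP//B3LYP-D3(BJ)/def2-SVP in the gas phase. It also has a -54.7 kcal/mol reaction energy between the minima at the two ends of the path, in electronic energy at B3LYP-D3(BJ)/def2-SVP in the gas phase.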